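I start with the drawing: `CO[NH2+:9]/[C:2](=C\F)[O-:3].[OH2:8]>>CO[NH:9]/[C:2](=C\F)[OH:3].[OH2:8]`. On the left, N9 carries a methoxy group and two hydrogens, one of them H9, and it has a positive formal charge. N9 sits on C2. C2 also holds O3, which has a negative formal charge, and C2 has a double bond to a carbon bearing fluorine. The second molecule is a plain water molecule, with O8 labelled and one of its hydrogens called H8. On the right, N9 has the methoxy group and one hydrogen, O3 holds the former H8, and the formal charges are gone.

The step drawn here, read from left to right, is a proton transfer step of an addition of a nitrogen nucleophile to a heterocumulene (the proton moves in the zwitterion over one relay molecule).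

Partner A is `CO[NH2+:9]/[C:2]([O-:3])=C\F`, which bears H9, C2, O3 and N9, and partner B is `[OH2:8]`, which bears H8 and O8.

Now I list the changes. H9-N9 breaks. O8-H8 breaks. H9-O8 forms. O3-H8 forms. That makes two bonds to form and two to break, and all four touch a hydrogen. O8 receives one hydrogen and hands over another. The double bond to the fluorine-bearing carbon stays as drawn.

That leaves me with open questions. Do the four bonds change in one event, or does an intermediate lie between the ends? How far has each bond come at the saddle point? Which partner gives electrons? What does it cost to bend each partner into shape? How high is the barrier, and where does the step end?

I take the path itself next. The path has a single stage, and along the path O8-H8 and H9-N9 change together. The same goes for the new bonds: along the path H9-O8 and O3-H8 change together.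

Now the geometry. The optimised saddle point has 1.23 Å for H9-O8 and 1.29 Å for O3-H8 and 1.30 Å for H9-N9 and 1.15 Å for O8-H8 at the transition state. The two breaking bonds start from H9-N9 at 1.05 Å at the reactant end of the path and O8-H8 at 0.99 Å. The two new bonds end at H9-O8 at 0.97 Å at the product end of the path and O3-H8 at 0.99 Å.

Lengths alone leave the progress of each bond open, so I turn to bond orders. Here, charges are IAO charges and bond orders are Wiberg bond orders in the IAO basis, at B3LYP-D3(BJ)/ma-def2-SVP (with p functions on hydrogen). On average the four forming and breaking bonds stand at 42% of their change in bond order at the transition state, and the saddle point is central. O3-C2 is drawn single on both sides, and the path gives it a bond order of 1.22 for O3-C2 at the transition state.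

Which way do electrons go? I look at the two partners as wholes. Partner B has given up 0.04 e of charge at the transition state, and partner A has taken up 0.04 e of charge at the transition state.

Now I need energies. Here, unless something else is named, an energy here is a free energy (harmonic, 1 M) at ωB97M-V/def2-TZVP on geometries from B3LYP-D3(BJ)/ma-def2-SVP (with p functions on hydrogen) in a conductor-like polarizable continuum model of water and a barrier is counted from the complex of the two partners; the geometries were optimised in that medium too. What does the bending cost? The electronic distortion energy of partner A at B3LYP-D3(BJ)/ma-def2-SVP (with p functions on hydrogen) in a conductor-like polarizable continuum model of water, 23.4 kcal/mol, is larger than that of partner B, 14.5 kcal/mol. Set against that cost stands an electronic interaction energy of -36.6 kcal/mol between the two distorted partners at the transition state at B3LYP-D3(BJ)/ma-def2-SVP (with p functions on hydrogen) in a conductor-like polarizable continuum model of water.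

How high is the step? The climb comes out as a barrier of 5.9 kcal/mol at ωB97M-V/def2-TZVP//B3LYP-D3(BJ)/ma-def2-SVP (with p functions on hydrogen) in a conductor-like polarizable continuum model of water, in free energy (harmonic, 1 M), above the complex of the two partners.

Where does it end? The step closes with a reaction energy of -13.3 kcal/mol at ωB97M-V/def2-TZVP//B3LYP-D3(BJ)/ma-def2-SVP (with p functions on hydrogen) in a conductor-like polarizable continuum model of water, in free energy (harmonic, 1 M), between the minima at the two ends of the path.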